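`c1ccc(C[C:9](=[O:1])[CH2:3][SiH3:7])nc1`

Look first at what sits around the carbonyl. C9 carries the oxygen O1 and has two neighbours: on one side a methylene that leads to a pyridine ring, attached next to the ring nitrogen, and on the other side C3, a methylene that bears the silyl group through Si7. The silicon starts out on carbon, one atom away from the carbonyl carbon, and it ends up on oxygen: `c1ccc(C[C:9](=[O:1])[CH2:3][SiH3:7])nc1>>c1ccc(C[C:9]([O:1][SiH3:7])=[CH2:3])nc1`.

The step drawn here, read from left to right, is a 1,3-shift of a silyl group from carbon to oxygen.

The Si7-C3 bond breaks and the Si7-O1 bond forms. C3-C9 rises to a double bond and C9-O1 drops to a single bond.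

From the structures alone, one would expect the silicon to bridge C3 and O1 on its way across while C9 stays put. The forecaster reasoned that the climb would come mainly from stretching a fairly strong silicon-carbon bond before the silicon-oxygen bond had formed to any extent. It assumed that a silyl group carrying only hydrogens would offer no relief. The forecaster argued that a silicon-oxygen bond would be considerably stronger than a silicon-carbon bond, and that this gain would more than pay for trading a carbonyl pi bond for a carbon-carbon pi bond. The step should then run clearly downhill.

For the energies, here the level is ωB97M-V/def2-TZVP//B3LYP-D3(BJ)/def2-SVP in the gas phase, energies are told in electronic energy and a barrier is measured from the reactant at its lowest located minimum, save where something else is named. The calculation finds a 29.8 kcal/mol barrier at ωB97M-V/def2-TZVP//B3LYP-D3(BJ)/def2-SVP in the gas phase, in electronic energy, above the reactant at its lowest located minimum. The blind forecast of 38.0 kcal/mol for the barrier in electronic energy above the reactant at its lowest located minimum at ωB97M-V/def2-TZVP//B3LYP-D3(BJ)/def2-SVP in the gas phase lies 8.2 kcal/mol over the calculated value.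

That figure is the bare electronic energy, and the other kinds of energy start from it. Zero-point energy is the energy of vibration that a molecule keeps even in its lowest state. With that term included, the saddle point stands at a 29.1 kcal/mol barrier at ωB97M-V/def2-TZVP//B3LYP-D3(BJ)/def2-SVP in the gas phase, in electronic energy with zero-point energy, above the reactant at its lowest located minimum. Enthalpy comes next, with a 28.7 kcal/mol barrier at ωB97M-V/def2-TZVP//B3LYP-D3(BJ)/def2-SVP in the gas phase, in enthalpy, above the reactant at its lowest located minimum. Going from electronic energy to enthalpy at B3LYP-D3(BJ)/def2-SVP in the gas phase lowers the barrier, counted from the reactant at its lowest located minimum, by 1.1 kcal/mol. For free energy the calculation reaches a 29.3 kcal/mol barrier at ωB97M-V/def2-TZVP//B3LYP-D3(BJ)/def2-SVP in the gas phase, in free energy (harmonic, 1 atm), above the reactant at its lowest located minimum. A separate treatment of the low modes brings a 29.4 kcal/mol barrier at ωB97M-V/def2-TZVP//B3LYP-D3(BJ)/def2-SVP in the gas phase, in free energy (low modes after Grimme, 1 atm), above the reactant at its lowest located minimum. A change of standard state brings a 29.3 kcal/mol barrier at ωB97M-V/def2-TZVP//B3LYP-D3(BJ)/def2-SVP in the gas phase, in free energy (harmonic, 1 M), above the reactant at its lowest located minimum and a 29.4 kcal/mol barrier at ωB97M-V/def2-TZVP//B3LYP-D3(BJ)/def2-SVP in the gas phase, in free energy (low modes after Grimme, 1 M), above the reactant at its lowest located minimum.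

Where does the count start? Taken from the minimum at the reactant end of the path, the climb appears as a 29.8 kcal/mol barrier at ωB97M-V/def2-TZVP//B3LYP-D3(BJ)/def2-SVP in the gas phase, in electronic energy, above the minimum at the reactant end of the path.

The step delivers a -5.7 kcal/mol reaction energy at ωB97M-V/def2-TZVP//B3LYP-D3(BJ)/def2-SVP in the gas phase, in electronic energy, between the minima at the two ends of the path. The geometry level has a -3.2 kcal/mol reaction energy at B3LYP-D3(BJ)/def2-SVP in the gas phase, in electronic energy, between the minima at the two ends of the path. The calculation also holds a -5.7 kcal/mol reaction energy at ωB97M-V/def2-TZVP//B3LYP-D3(BJ)/def2-SVP in the gas phase, in electronic energy, between the reactant and the product, each at its lowest located minimum. The blind forecast of -16.0 kcal/mol for the reaction energy in electronic energy between the reactant and the product, each at its lowest located minimum at ωB97M-V/def2-TZVP//B3LYP-D3(BJ)/def2-SVP in the gas phase lies 10.3 kcal/mol under the calculated value.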